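`O=[C:3]=[CH:2]Br.CC(C)[CH:9]=[O:8]>>CC(C)[C@@H:9]1[C@@H:2](Br)[C:3](=O)[O:8]1`

`O=[C:3]=[CH:2]F.CC(C)[CH:9]=[O:8]>>CC(C)[C@H:9]1[C@H:2](F)[C:3](=O)[O:8]1`

The two reactions shown share their class: either one, taken from left to right as drawn, is a [2+2] cycloaddition of a ketene with a carbonyl compound to a beta-lactone.

Same in both: the aldehyde on the left-hand side, C9 double-bonded to O8, with an isopropyl group on C9. Its partner is a ketene, where C3 carries the oxygen and is double-bonded to C2, and C2 carries one hydrogen and a halogen. Bromine in the bromo member, fluorine in the fluoro member: that is the one group changed. On the right-hand side each member has a single molecule, a four-membered ring of C2, C3, O8 and C9. Two bonds are new: C2-C9 and C3-O8. C2-C3 drops to a single bond, and so does C9-O8, so no connection between atoms is gone. The halogen sits on C2 on both sides, directly on an atom whose bonds change: on the left at the end of the ketene, on the right on the ring carbon between C3 and C9.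

Gas phase and electronic energy are common to the four reaction energies; the same structures, those optimised at B3LYP-D3(BJ)/def2-SVP, are used at both levels; two reaction energies within 1.0 kcal/mol of each other are too close to call; otherwise the more negative one is named as the lower; a reaction energy is, for both members, the difference between the separate, relaxed molecules of the two sides, left-hand side subtracted from right-hand side.

The bromo member's reaction energy at B3LYP-D3(BJ)/def2-SVP amounts to -36.7 kcal/mol, the fluoro member's to -44.5 kcal/mol: the fluoro member is lower in reaction energy by 7.8 kcal/mol.

At B3LYP-D3(BJ)/def2-TZVP the bromo member shows a reaction energy of -31.5 kcal/mol, the fluoro member one of -39.1 kcal/mol; the difference comes to 7.6 kcal/mol, and the lower value belongs to the fluoro member.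

Run the fluoro member's reaction forwards and the bromo member's backwards, on paper: the energy of that exchange is the fluoro member's reaction energy less the bromo member's.

As the level changes, the bromo member's reaction energy shifts by +5.2 kcal/mol, the fluoro member's by +5.4 kcal/mol; the difference between the two changes by 0.2 kcal/mol, from -7.8 kcal/mol to -7.6 kcal/mol.

From 357 reactions of this class 461 pairs were formed and counted: 0.4 kcal/mol is the median size of a difference's change, 6.2 kcal/mol that of a reaction energy's shift; in eight pairs out of ten the change is 1.1 kcal/mol or less; for the 393 pairs that can be ranked at B3LYP-D3(BJ)/def2-SVP, the ranking at B3LYP-D3(BJ)/def2-TZVP is the same in 382, reversed in none and too close to call in 11; that count includes this pair.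

Looking ahead to the next pair of this class, take the difference at B3LYP-D3(BJ)/def2-TZVP to be its value at B3LYP-D3(BJ)/def2-SVP: within 1.1 kcal/mol of that value eight times out of ten; in 382 of the 393 ranked pairs the lower member stays the same; one reaction energy alone shifts by 6.2 kcal/mol in the median, at least double the 0.4 kcal/mol of a difference; whether either level is right in itself, these counts do not say.

In this pair the difference changes by 0.2 kcal/mol, within the rule's 1.1 kcal/mol; the ranking is the same both times: the fluoro member lies lower at B3LYP-D3(BJ)/def2-SVP and at B3LYP-D3(BJ)/def2-TZVP.

How often such an estimate holds was counted on some computed cases of the class; for further cases it may hold less often.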